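Start with the bonds that have to change in `COC(=O)c1ccc([C@H:5]2[CH2:2][CH:9]=[N:3]2)cc1>>COC(=O)c1ccc(/[CH:5]=[N:3]/[CH:9]=[CH2:2])cc1`. C2-C5 breaks. C2-C9 rises to a double bond, N3-C5 rises to a double bond, and C9-N3 drops to a single bond. As drawn, from left to right, this step is a four-electron ring opening of a 1-azetine.

Now read the left side with me. What do you see? A four-membered ring with one nitrogen in it. Its atoms are C5, C2, C9 and N3, and the double bond joins C9 to N3. C2 is a methylene group. C5 carries a benzene ring, and that benzene ring bears a methyl ester group opposite C5. And the right side? An open chain. C5 is joined to N3 by a double bond, N3 to C9 by a single bond, and C9 to C2 by a double bond, with C2 as a methylene end. Notice N3: it keeps both its neighbours, C5 and C9, and its double bond has changed partner. Does anything happen at the ester group? As drawn, no bond there changes.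

So what is open here? You want the height of the climb, the place of the transition state and the energy gap between the two ends of the path. The level is B3LYP-D3(BJ)/def2-SVP in the gas phase and the energies are given in electronic energy, unless something else is named; a barrier is counted from the minimum at the reactant end of the path. By bond order is meant the Wiberg bond order in the IAO basis, by charge the IAO charge.

Now watch C2-C5, the bond that breaks. At 4% of the stretch of the path in which the bonds change the electronic energy at B3LYP-D3(BJ)/def2-SVP in the gas phase is 11.0 kcal/mol above the minimum at the reactant end of the path, with C2-C5 at 1.77 Å (bond order 0.90). How high does the path go from the reactant end? The calculation arrives at a barrier in electronic energy above the minimum at the reactant end of the path at B3LYP-D3(BJ)/def2-SVP in the gas phase that comes to 26.2 kcal/mol, and beside it stands a barrier in electronic energy above the minimum at the reactant end of the path at ωB97M-V/def2-TZVP//B3LYP-D3(BJ)/def2-SVP in the gas phase that comes to 30.3 kcal/mol. Where does the transition state lie? The transition state lies at 40% of the stretch of the path in which the bonds change. And how far have the bond changes come there? Judged by how far the bond changes have come, the transition state is central. Where does C2-C5 reach the middle of its change? C2-C5 reaches half of its change at 44% of the stretch of the path in which the bonds change. In how many stages do the bonds change? Along the path the bonds change in one stage.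

Look again at C2-C5. At 99% of the stretch of the path in which the bonds change the electronic energy at B3LYP-D3(BJ)/def2-SVP in the gas phase is 4.4 kcal/mol above the minimum at the reactant end of the path, with C2-C5 at 2.54 Å (bond order 0.12). The point at 99% of that stretch is not the path's end: its energy stands 17.4 kcal/mol above the minimum at the product end of the path. The step has a reaction energy in electronic energy between the minima at the two ends of the path at B3LYP-D3(BJ)/def2-SVP in the gas phase that comes to -13.0 kcal/mol.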